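Which bonds between the labelled atoms have to be made and broken in `C1[CH:5]=[CH:1][CH:3]=[CH:6]1.C1CC1[C:7](C1CC1)=[S:8]>>C1CC1[C:7]1(C2CC2)[C@H:5]2C[C@H:6]([CH:3]=[CH:1]2)[S:8]1`?

As drawn, from left to right, this step is a hetero-Diels-Alder reaction of a diene with a thiocarbonyl compound.

Two bonds form: C5-C7 and C6-S8. Of the bonds already present, none breaks outright. C7-S8 drops to a single bond. C5-C1 drops to a single bond, C3-C6 drops to a single bond as well, and C1-C3 rises to a double bond.

What are the two starting molecules? One is cyclopentadiene, a five-membered carbon ring with two double bonds and one methylene carbon. The other is dicyclopropyl thioketone, in which one carbon, double-bonded to sulfur, carries two cyclopropyl groups.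

What sits at the reacting atoms? C5 and C6 are the ends of the diene. Each bears one hydrogen, and the methylene carbon links them. C7 bears no hydrogen, only its two cyclopropyl groups beside S8. S8 carries no substituent.

What is the product? It is one bicyclic molecule: a six-membered ring containing sulfur, spanned by the methylene carbon. S8 is now a ring member between C7 and C6. C5 and C6 are drawn with defined configuration.

The energies are electronic, in the gas phase; a reaction energy is the difference between the separate, relaxed molecules of the two sides; the geometries come from B3LYP-D3(BJ)/def2-SVP and stay the same at both levels.

For this step the calculation gives a reaction energy of -17.9 kcal/mol at B3LYP-D3(BJ)/def2-SVP and of -11.9 kcal/mol at B3LYP-D3(BJ)/def2-TZVP: the reaction energy shifts by +6.0 kcal/mol.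

In this class, with 160 steps counted, the median shift is +5.4 kcal/mol, with eight of ten between +4.4 kcal/mol and +6.3 kcal/mol; among those counted, this step lies inside that span.

For a further step in this class, its reaction energy at B3LYP-D3(BJ)/def2-SVP plus 5.4 kcal/mol stands for the one at B3LYP-D3(BJ)/def2-TZVP, usually to within 1.0 kcal/mol (how far that span reaches from its median); the margin tells how well the one level can stand in for the other in this class, not how accurate either is.

Worked on this step, -17.9 kcal/mol plus 5.4 kcal/mol makes -12.5 kcal/mol; the calculation at B3LYP-D3(BJ)/def2-TZVP has -11.9 kcal/mol; the difference, 0.6 kcal/mol, is inside the margin; without the median shift the two values lie 6.0 kcal/mol apart.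

How often such an estimate holds was counted on some computed cases of the class; for further cases it may hold less often.

This step's reaction energy is better taken from ωB97M-V/def2-TZVP, which on the same geometries gives -21.6 kcal/mol.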